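`C[N:9]([CH:1]=[O:3])[Si:7](C)(C)C`

On the left, N9 carries a methyl group, a trimethylsilyl group through Si7, and the formyl carbon C1, which is double-bonded to O3. The reaction as drawn is `C[N:9]([CH:1]=[O:3])[Si:7](C)(C)C>>C/[N:9]=[CH:1]/[O:3][Si:7](C)(C)C`. On the right, N9 keeps its methyl group and stands double-bonded to C1, while O3 carries the silyl group.

The step drawn here, read from left to right, is a 1,3-shift of a silyl group from nitrogen to oxygen.

Which bonds change? Si7-O3 forms and Si7-N9 breaks. N9-C1 rises to a double bond, and C1-O3 drops to a single bond.

Which side should lie lower? The forecaster reasoned that the preference of silicon for oxygen over nitrogen would favour the right-hand side. It argued that the nitrogen lone pair would lose its delocalisation into the carbonyl, and that this loss would oppose the gain. The forecaster concluded that the two effects would nearly cancel, and it expected the product to lie slightly above the reactant.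

What should the crossing cost? The forecaster pictured a cyclic transition state in which silicon would be bonded to N9 and O3 at once. It reasoned that silicon would tolerate this expanded coordination readily. It expected the disrupted conjugation to cost energy at the saddle point, and it thought that the weak silicon-nitrogen bond would offset part of that cost.

How high is the climb in the calculation? Energies are given in electronic energy at ωB97M-V/def2-TZVP//B3LYP-D3(BJ)/def2-SVP in the gas phase, unless something else is named, and a barrier is counted from the reactant at its lowest located minimum. The saddle point comes with a barrier of 18.8 kcal/mol in electronic energy above the reactant at its lowest located minimum at ωB97M-V/def2-TZVP//B3LYP-D3(BJ)/def2-SVP in the gas phase. The blind forecast of 23.0 kcal/mol for the barrier in electronic energy above the reactant at its lowest located minimum at ωB97M-V/def2-TZVP//B3LYP-D3(BJ)/def2-SVP in the gas phase came out 4.2 kcal/mol too high.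

What does that figure become in other kinds of energy? The first correction yields a barrier of 18.3 kcal/mol in electronic energy with zero-point energy above the reactant at its lowest located minimum at ωB97M-V/def2-TZVP//B3LYP-D3(BJ)/def2-SVP in the gas phase. The next rung is a barrier of 17.9 kcal/mol in enthalpy above the reactant at its lowest located minimum at ωB97M-V/def2-TZVP//B3LYP-D3(BJ)/def2-SVP in the gas phase.

The free energy of activation is the gap in free energy between the saddle point and the reactant minimum. For this step the calculation has a barrier of 18.7 kcal/mol in free energy (harmonic, 1 atm) above the reactant at its lowest located minimum at ωB97M-V/def2-TZVP//B3LYP-D3(BJ)/def2-SVP in the gas phase. Treating the low modes differently brings a barrier of 18.6 kcal/mol in free energy (low modes after Grimme, 1 atm) above the reactant at its lowest located minimum at ωB97M-V/def2-TZVP//B3LYP-D3(BJ)/def2-SVP in the gas phase. A change of standard state brings a barrier of 18.7 kcal/mol in free energy (harmonic, 1 M) above the reactant at its lowest located minimum at ωB97M-V/def2-TZVP//B3LYP-D3(BJ)/def2-SVP in the gas phase. With both changes the step has a barrier of 18.6 kcal/mol in free energy (low modes after Grimme, 1 M) above the reactant at its lowest located minimum at ωB97M-V/def2-TZVP//B3LYP-D3(BJ)/def2-SVP in the gas phase.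

How far does the barrier move when only the method changes on these geometries? The barrier in electronic energy above the reactant at its lowest located minimum in the gas phase, always with the saddle point and the minima on both sides as optimised at B3LYP-D3(BJ)/def2-SVP, comes to 21.4 kcal/mol at B3LYP-D3(BJ)/def2-SVP, 20.0 kcal/mol at PBE0-D3(BJ)/def2-SVP, 22.6 kcal/mol at ωB97X-D/6-311+G(d,p) and 18.8 kcal/mol at ωB97M-V/def2-TZVP. Going from B3LYP-D3(BJ)/def2-SVP to PBE0-D3(BJ)/def2-SVP//B3LYP-D3(BJ)/def2-SVP, in electronic energy in the gas phase, lowers the barrier, counted from the reactant at its lowest located minimum, by 1.4 kcal/mol. Separately, going from B3LYP-D3(BJ)/def2-SVP to ωB97X-D/6-311+G(d,p)//B3LYP-D3(BJ)/def2-SVP, in electronic energy in the gas phase, raises the barrier, counted from the reactant at its lowest located minimum, by 1.2 kcal/mol.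

Where does the step lead? The path ends with a reaction energy in electronic energy between the minima at the two ends of the path at ωB97M-V/def2-TZVP//B3LYP-D3(BJ)/def2-SVP in the gas phase that comes to 1.6 kcal/mol. The calculation also has a reaction energy in electronic energy between the separate, relaxed molecules of the two sides at ωB97M-V/def2-TZVP//B3LYP-D3(BJ)/def2-SVP in the gas phase that comes to 1.6 kcal/mol. A further figure is a reaction energy in electronic energy between the minima at the two ends of the path at B3LYP-D3(BJ)/def2-SVP in the gas phase that comes to 4.0 kcal/mol. The blind forecast of 3.0 kcal/mol for the reaction energy in electronic energy between the separate, relaxed molecules of the two sides at ωB97M-V/def2-TZVP//B3LYP-D3(BJ)/def2-SVP in the gas phase came out 1.4 kcal/mol too high, which counts as a hit.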